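What number does "the barrier" stand for in the step `COC[C:9]1([N+:7](=[O:2])[O-:8])CCC[CH2:1]1>>COC[C:9]1=[CH:1]CCC1.[N:7](=[O:2])[OH:8]`, and how many numbers can one saddle point carry?

The bond H1-O8 forms, and the bonds H1-C1 and C9-N7 break. C1-C9 rises to a double bond. The reactant as drawn is a saturated ring of five carbon atoms, and one ring carbon carries both a nitro group and a methoxymethyl group. That carbon is C9. Its ring neighbour C1 gives up the hydrogen H1, and the nitro oxygen O8 takes that hydrogen up. N7 leaves C9 with both of its oxygen atoms. The products are the ring alkene `COC[C:9]1=[CH:1]CCC1`, with the methoxymethyl group still on C9, and `O=NO`.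

The step drawn here, read from left to right, is a five-centre loss of nitrous acid from a nitroalkane.

Three questions are open. How high does the saddle point stand above the reactant? How far does that figure move when the same structures are taken to other levels of theory? And where does the step end, relative to its start?

Unless the sentence names something else, read every energy as electronic energy at ωB97M-V/def2-TZVP on geometries from B3LYP-D3(BJ)/def2-SVP in the gas phase and every barrier as measured from the reactant at its lowest located minimum.

The saddle point of this step stands at a barrier of 43.9 kcal/mol above the reactant at its lowest located minimum, in electronic energy at ωB97M-V/def2-TZVP//B3LYP-D3(BJ)/def2-SVP in the gas phase. That is one figure among several for the same saddle point, and the next matter is the level of theory.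

One set of structures, the saddle point and the minima on both sides as optimised at B3LYP-D3(BJ)/def2-SVP, gives a barrier in electronic energy above the reactant at its lowest located minimum in the gas phase of 40.9 kcal/mol at B3LYP-D3(BJ)/def2-SVP, 42.7 kcal/mol at B3LYP-D3(BJ)/6-31G(d), 49.1 kcal/mol at M06-2X/6-31G(d) and 43.9 kcal/mol at ωB97M-V/def2-TZVP.

Two shifts can then be read against the level on which the geometries were optimised. In electronic energy in the gas phase, the change from B3LYP-D3(BJ)/def2-SVP to B3LYP-D3(BJ)/6-31G(d)//B3LYP-D3(BJ)/def2-SVP raises the barrier, counted from the reactant at its lowest located minimum, by 1.8 kcal/mol. Likewise, in electronic energy in the gas phase, the change from B3LYP-D3(BJ)/def2-SVP to M06-2X/6-31G(d)//B3LYP-D3(BJ)/def2-SVP raises the barrier, counted from the reactant at its lowest located minimum, by 8.2 kcal/mol.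

Now the end of the path. The step shows a 13.2 kcal/mol reaction energy between the minima at the two ends of the path, in electronic energy at B3LYP-D3(BJ)/def2-SVP in the gas phase. It also shows an 11.6 kcal/mol reaction energy between the minima at the two ends of the path, in electronic energy at ωB97M-V/def2-TZVP//B3LYP-D3(BJ)/def2-SVP in the gas phase.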